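Only the drawn structures were open to the forecaster, along with the bonds that change, the level, the medium and the question asked; every number of the calculation stayed hidden. The reaction as drawn is `CCC[n:4]1[n:2][n:1][c:3](C)[n:9]1>>CCC[N-:4][N+:9]#[C:3]C.[N:2]#[N:1]`. The reactant `CCC[n:4]1[n:2][n:1][c:3](C)[n:9]1` is a five-membered ring of four nitrogen atoms and one carbon atom. Around the ring, N4 is bonded to N2, N2 to N1, N1 to C3, C3 to N9, and N9 back to N4. A propyl group stands on N4 and a methyl group on C3. C3-N1 breaks and N4-N2 breaks, so the ring opens at two places. N2 and N1 leave as `N#N`. N4, N9 and C3 stay linked in the open chain `C[C:3]#[N+:9][N-:4]CCC`, which is drawn with a formal negative charge on N4 and a formal positive charge on N9. The step drawn here, read from left to right, is a loss of dinitrogen from a 2,5-disubstituted tetrazole to a nitrile imine.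

How high should the climb be? The forecaster reasoned that no new bond would form to repay the cost. It argued that the cost would come from opening the ring and stretching two sigma bonds at once. It expected the two remaining pi systems to repay that cost only in part at the saddle point. The forecaster judged that neither the propyl group nor the methyl group would activate the step strongly. It inferred that the barrier would be that of a generic member of the class.

How long should the two breaking bonds be at the saddle point? The forecaster thought the two would lengthen unequally. Although a nitrogen-nitrogen bond is normally the weaker kind, the forecaster mistakenly reasoned that the carbon-nitrogen bond would be the weaker one, with its carbon pulled toward a linear nitrilium unit. It expected that bond to be the longer of the two at the transition state. And where on the path should the saddle point lie? The forecaster reasoned that dinitrogen would be an extremely good leaving fragment. It assumed that the product side would lie close above the reactant electronically. It pictured both bonds as partway broken and the ring as still bent. It concluded that the transition state would be central.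

Now the calculation. The level is ωB97M-V/def2-TZVP//B3LYP-D3(BJ)/def2-SVP in the gas phase and the energies are given in electronic energy, unless something else is named; a barrier is counted from the minimum at the reactant end of the path. The step as a whole comes with a reaction energy in electronic energy between the minima at the two ends of the path at ωB97M-V/def2-TZVP//B3LYP-D3(BJ)/def2-SVP in the gas phase that comes to 27.5 kcal/mol. At this level the product side lies further above the reactant than the forecaster assumed. For the climb itself the calculation gives a barrier in electronic energy above the minimum at the reactant end of the path at ωB97M-V/def2-TZVP//B3LYP-D3(BJ)/def2-SVP in the gas phase that comes to 51.8 kcal/mol. The blind forecast of 42.0 kcal/mol for the barrier in electronic energy above the minimum at the reactant end of the path at ωB97M-V/def2-TZVP//B3LYP-D3(BJ)/def2-SVP in the gas phase came out 9.8 kcal/mol too low.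

The next question is the geometry of the saddle point, beginning with the carbon-nitrogen bond. The optimised reactant has C3-N1 measuring 1.36 Å at the reactant end of the path, and the optimised saddle point has C3-N1 measuring 1.83 Å at the transition state. The forecast of 2.10 Å for C3-N1 came out 0.27 Å too long. The nitrogen-nitrogen bond comes next, with N4-N2 measuring 1.32 Å at the reactant end of the path and then N4-N2 measuring 2.14 Å at the transition state. The forecast of 2.02 Å for N4-N2 came out 0.12 Å too short, which counts as a hit. The guess that C3-N1 would be the longer of the two does not hold: N4-N2 is the longer at the transition state.

This structure has a single imaginary frequency of 438i cm-1. Of the stretching of the two breaking bonds in the imaginary mode, C3-N1 makes up 81%. Along the path the bonds change in one stage.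

Bond orders give a second measure of the same two bonds. By bond order is meant the Wiberg bond order in the IAO basis, by charge the IAO charge, at B3LYP-D3(BJ)/def2-SVP. The bond order of N4-N2 at the transition state, 0.35, is smaller than that of C3-N1, 0.51. The same structure carries C3-N9 with a bond order of 1.92 at the transition state and N2-N1 with a bond order of 2.50. The charges on the departing pair can be read along the path as well: N1 goes from -0.22 e on N1 at the reactant end of the path to -0.08 e on N1 at the transition state, and N2 goes from -0.11 e on N2 at the reactant end of the path to -0.06 e on N2 at the transition state.

That leaves the position of the saddle point on the path. C3-N1 stands at 63% of its change in bond order, and N4-N2 stands at 74% of its change in bond order. The two breaking bonds have made 68% of their change in bond order on average, with a synchronicity of 0.92 at the transition state. The blind forecast that the transition state would be central does not hold: the transition state is late.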